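`C[C:8]1(C)[CH:4]=[CH:5][CH:6]=[C:1](c2ccco2)[S:9]1`

What sits next to the sulfur, S9? On one side you have C8, a saturated carbon that carries two methyl groups; on the other you have C1, which carries a furan ring. S9 closes a six-membered ring with these two carbons and with C4, C5 and C6. Here is the reaction as drawn: `C[C:8]1(C)[CH:4]=[CH:5][CH:6]=[C:1](c2ccco2)[S:9]1>>C[C:8](C)=[CH:4]/[CH:5]=[CH:6]\[C:1](c1ccco1)=[S:9]`

As drawn, from left to right, this step is a six-electron ring opening of a 2H-thiopyran, in which the bond from sulfur to the saturated ring carbon breaks, to an open-chain thiocarbonyl compound with a cis middle double bond.

Now read the two drawings against each other. S9-C8 breaks. S9-C1 rises to a double bond, C8-C4 rises to a double bond and C5-C6 rises to a double bond. C4-C5 drops to a single bond, and C6-C1 drops to a single bond.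

The saddle point and the minima on both sides were optimised at B3LYP-D3(BJ)/def2-SVP, and every other level you will meet is a single point on those geometries. So what are your open questions? How high is the barrier at each level, and how far does each number lie from the one at the geometry's own level?

Energies are given in electronic energy at B3LYP-D3(BJ)/def2-SVP in the gas phase, unless something else is named, and a barrier is counted from the reactant at its lowest located minimum. For the geometry's own level, the calculation gives a 23.1 kcal/mol barrier at B3LYP-D3(BJ)/def2-SVP in the gas phase, in electronic energy, above the reactant at its lowest located minimum. Now take the single points, beginning with a 21.9 kcal/mol barrier at B3LYP/6-31G(d)//B3LYP-D3(BJ)/def2-SVP in the gas phase, in electronic energy, above the reactant at its lowest located minimum. Beside it you can place a 22.7 kcal/mol barrier at B3LYP/def2-SVP//B3LYP-D3(BJ)/def2-SVP in the gas phase, in electronic energy, above the reactant at its lowest located minimum. What do the remaining three levels give? You get a 28.3 kcal/mol barrier at PBE0-D3(BJ)/def2-TZVP//B3LYP-D3(BJ)/def2-SVP in the gas phase, in electronic energy, above the reactant at its lowest located minimum. Then comes a 30.2 kcal/mol barrier at M06-2X/def2-TZVP//B3LYP-D3(BJ)/def2-SVP in the gas phase, in electronic energy, above the reactant at its lowest located minimum. The list closes with a 28.8 kcal/mol barrier at ωB97X-D/6-311+G(d,p)//B3LYP-D3(BJ)/def2-SVP in the gas phase, in electronic energy, above the reactant at its lowest located minimum.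

And where does the product lie? The geometry's own level has a reaction energy of 11.2 kcal/mol at B3LYP-D3(BJ)/def2-SVP in the gas phase, in electronic energy, between the reactant and the product, each at its lowest located minimum. The single points start with a reaction energy of 5.9 kcal/mol at B3LYP/6-31G(d)//B3LYP-D3(BJ)/def2-SVP in the gas phase, in electronic energy, between the reactant and the product, each at its lowest located minimum. Next you have a reaction energy of 7.2 kcal/mol at B3LYP/def2-SVP//B3LYP-D3(BJ)/def2-SVP in the gas phase, in electronic energy, between the reactant and the product, each at its lowest located minimum. After that stands a reaction energy of 16.7 kcal/mol at PBE0-D3(BJ)/def2-TZVP//B3LYP-D3(BJ)/def2-SVP in the gas phase, in electronic energy, between the reactant and the product, each at its lowest located minimum. Then comes a reaction energy of 17.3 kcal/mol at M06-2X/def2-TZVP//B3LYP-D3(BJ)/def2-SVP in the gas phase, in electronic energy, between the reactant and the product, each at its lowest located minimum. The list closes with a reaction energy of 15.0 kcal/mol at ωB97X-D/6-311+G(d,p)//B3LYP-D3(BJ)/def2-SVP in the gas phase, in electronic energy, between the reactant and the product, each at its lowest located minimum.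

Back to the barriers, now measured against the geometry's own level. With B3LYP-D3(BJ)/def2-SVP as the reference, B3LYP/6-31G(d)//B3LYP-D3(BJ)/def2-SVP gives a barrier, counted from the reactant at its lowest located minimum, that is 1.2 kcal/mol lower, in electronic energy in the gas phase. And the dispersion term by itself? At B3LYP-D3(BJ)/def2-SVP, in electronic energy, the D3(BJ) dispersion term moves the barrier, counted from the reactant at its lowest located minimum, by 0.4 kcal/mol, which counts as about the same. What of the remaining three levels? With B3LYP-D3(BJ)/def2-SVP as the reference, PBE0-D3(BJ)/def2-TZVP//B3LYP-D3(BJ)/def2-SVP gives a barrier, counted from the reactant at its lowest located minimum, that is 5.2 kcal/mol higher, in electronic energy in the gas phase. Next, with B3LYP-D3(BJ)/def2-SVP as the reference, M06-2X/def2-TZVP//B3LYP-D3(BJ)/def2-SVP gives a barrier, counted from the reactant at its lowest located minimum, that is 7.1 kcal/mol higher, in electronic energy in the gas phase. And finally, with B3LYP-D3(BJ)/def2-SVP as the reference, ωB97X-D/6-311+G(d,p)//B3LYP-D3(BJ)/def2-SVP gives a barrier, counted from the reactant at its lowest located minimum, that is 5.7 kcal/mol higher, in electronic energy in the gas phase.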